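In `C=CC[N:6]=[N+:9]=[N-:4].Clc1ccc([C:8]#[CH:1])cc1>>C=CC[n:6]1[n:9][n:4][cH:1][c:8]1-c1ccc(Cl)cc1`, an allyl group sits on N6 at one end of the three-nitrogen chain, and N4 at the other end carries no substituent. N9 stands between them. On the alkyne, C1 carries a hydrogen atom, and C8 carries a benzene ring with a chlorine atom para to the alkyne. The carbon-carbon double bond of the allyl group and the chlorine atom appear unchanged on the product side. N6-C8 and N4-C1 are the new bonds, so a five-membered ring closes from N6, N9, N4, C1 and C8. In the drawn product, the allyl group stands on N6 and the chlorinated benzene ring on the neighbouring C8.

As drawn, from left to right, this step is a 1,3-dipolar cycloaddition of an azide to an alkyne.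

At the saddle point of this step, the reacting atoms form a ring of five atoms. This saddle point and the minima on both sides were optimised at B3LYP-D3(BJ)/def2-SVP, and every other level named below is a single point on those geometries. How high is the barrier at the level of the geometry itself? What does each single point give for the same saddle point? The level is B3LYP-D3(BJ)/def2-SVP in the gas phase, the energies are given in electronic energy and a barrier is counted from the separated molecules, unless something else is named.

The optimised structures give a barrier that comes to 12.8 kcal/mol in electronic energy above the separated molecules at B3LYP-D3(BJ)/def2-SVP in the gas phase. The first single point returns a barrier that comes to 20.4 kcal/mol in electronic energy above the separated molecules at B3LYP/6-31G(d)//B3LYP-D3(BJ)/def2-SVP in the gas phase. A second single point yields a barrier that comes to 21.8 kcal/mol in electronic energy above the separated molecules at B3LYP/def2-SVP//B3LYP-D3(BJ)/def2-SVP in the gas phase. The third provides a barrier that comes to 21.4 kcal/mol in electronic energy above the separated molecules at M06-2X/def2-TZVP//B3LYP-D3(BJ)/def2-SVP in the gas phase. The fourth and final single point leaves a barrier that comes to 20.7 kcal/mol in electronic energy above the separated molecules at ωB97X-D/def2-TZVP//B3LYP-D3(BJ)/def2-SVP in the gas phase.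

What do the same levels say of the whole step, from the two separate molecules to `C=CCn1nncc1-c1ccc(Cl)cc1`? The geometry's own level assigns a reaction energy of -74.9 kcal/mol in electronic energy between the separate, relaxed molecules of the two sides at B3LYP-D3(BJ)/def2-SVP in the gas phase. The first single point brings a reaction energy of -67.9 kcal/mol in electronic energy between the separate, relaxed molecules of the two sides at B3LYP/6-31G(d)//B3LYP-D3(BJ)/def2-SVP in the gas phase. The second yields a reaction energy of -66.6 kcal/mol in electronic energy between the separate, relaxed molecules of the two sides at B3LYP/def2-SVP//B3LYP-D3(BJ)/def2-SVP in the gas phase. The third returns a reaction energy of -71.4 kcal/mol in electronic energy between the separate, relaxed molecules of the two sides at M06-2X/def2-TZVP//B3LYP-D3(BJ)/def2-SVP in the gas phase. The fourth assigns a reaction energy of -73.9 kcal/mol in electronic energy between the separate, relaxed molecules of the two sides at ωB97X-D/def2-TZVP//B3LYP-D3(BJ)/def2-SVP in the gas phase.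

How far does each single point lie from the barrier at the geometry's own level? For the first, from B3LYP-D3(BJ)/def2-SVP to B3LYP/6-31G(d)//B3LYP-D3(BJ)/def2-SVP the barrier, counted from the separated molecules, rises by 7.6 kcal/mol; both barriers are in electronic energy in the gas phase. For the second, from B3LYP-D3(BJ)/def2-SVP to B3LYP/def2-SVP//B3LYP-D3(BJ)/def2-SVP the barrier, counted from the separated molecules, rises by 9.0 kcal/mol; both barriers are in electronic energy in the gas phase. For the third, from B3LYP-D3(BJ)/def2-SVP to M06-2X/def2-TZVP//B3LYP-D3(BJ)/def2-SVP the barrier, counted from the separated molecules, rises by 8.6 kcal/mol; both barriers are in electronic energy in the gas phase. For the fourth, from B3LYP-D3(BJ)/def2-SVP to ωB97X-D/def2-TZVP//B3LYP-D3(BJ)/def2-SVP the barrier, counted from the separated molecules, rises by 7.9 kcal/mol; both barriers are in electronic energy in the gas phase.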